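As drawn, `[N-:3]=[N+:6]=[N:1]c1c(F)c(F)c(F)c(F)c1F` is an azide: N1 carries a pentafluorophenyl ring, N6 stands in the middle of the three-nitrogen chain, and N3 at its end has no substituent. The alkene `[CH2:9]=[C:4](C)[N+](=O)[O-]` has a methyl group and a nitro group on C4, and C9 is a methylene end. The two alkene carbons differ in what they bear, and the two azide ends differ as well. Two new bonds must join the azide ends to the alkene carbons, and two pairings are possible.

On the substituted carbon at substituted nitrogen path, `Fc1c(F)c(F)c([N:1]=[N+:6]=[N-:3])c(F)c1F.C[C:4]([N+](=O)[O-])=[CH2:9]>>C[C@@:4]1([N+](=O)[O-])[N:1](c2c(F)c(F)c(F)c(F)c2F)[N:6]=[N:3][CH2:9]1`, N1-C4 and N3-C9 form, and the aryl-bearing N1 ends up bonded to the carbon that holds the methyl and nitro groups in `C[C@]1([N+](=O)[O-])CN=NN1c1c(F)c(F)c(F)c(F)c1F`. On the substituted carbon at terminal nitrogen path, `Fc1c(F)c(F)c([N:1]=[N+:6]=[N-:3])c(F)c1F.C[C:4]([N+](=O)[O-])=[CH2:9]>>C[C@@:4]1([N+](=O)[O-])[N:3]=[N:6][N:1](c2c(F)c(F)c(F)c(F)c2F)[CH2:9]1`, N1-C9 and N3-C4 form, and in `C[C@:4]1([N+](=O)[O-])[CH2:9][N:1](c2c(F)c(F)c(F)c(F)c2F)[N:6]=[N:3]1` the aryl-bearing N1 is bonded to the methylene carbon C9 while N3 is bonded to C4. On either path C4-C9 drops to a single bond and N1-N6 drops to a single bond. At both transition states the reacting atoms form a ring of five atoms.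

The forecaster reasoned that the nitro group would leave C9 as the carbon best able to accept a nucleophile. The forecaster mistook N3 for the more nucleophilic end, which in an azide is the substituted nitrogen, here N1, and argued from this that the reach of N3 toward C9 should control the approach. It thought that charge left on C4 would spread into the nitro group. From the same premise about N3, the forecaster judged that the other pairing would lack that help, with charge on C9 and no acceptor beside it. The forecaster expected that the substituted carbon at substituted nitrogen path would have the lower barrier.

For the energies from here on, unless something else is named, an energy here is an electronic energy at ωB97M-V/def2-TZVP on geometries from B3LYP-D3(BJ)/def2-SVP in the gas phase, and a barrier is counted from the separated molecules. The blind forecast that the substituted carbon at substituted nitrogen path would have the lower barrier does not hold: the barrier in electronic energy above the separated molecules at ωB97M-V/def2-TZVP//B3LYP-D3(BJ)/def2-SVP in the gas phase on the substituted carbon at substituted nitrogen path, 15.2 kcal/mol, and that on the substituted carbon at terminal nitrogen path, 16.1 kcal/mol, are about the same.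

Take the pairing that joins N1 to C4 and N3 to C9. At its saddle point the calculation places N1-C4 at 2.21 Å and N3-C9 at 1.98 Å at the transition state of the substituted carbon at substituted nitrogen path. Bond orders are Wiberg bond orders in the IAO basis, at B3LYP-D3(BJ)/def2-SVP. At the transition state of the substituted carbon at substituted nitrogen path, N1-C4 is less advanced than N3-C9. On average the two forming bonds stand at 37% of their change in bond order at the transition state of the substituted carbon at substituted nitrogen path.

In the pairing that joins N1 to C9 and N3 to C4, the optimised structure has N1-C9 at 2.06 Å and N3-C4 at 2.19 Å at the transition state of the substituted carbon at terminal nitrogen path. On average the two forming bonds stand at 35% of their change in bond order.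

Now the two barriers can be set side by side: the barrier in electronic energy above the separated molecules at ωB97M-V/def2-TZVP//B3LYP-D3(BJ)/def2-SVP in the gas phase of the substituted carbon at terminal nitrogen path and that of the substituted carbon at substituted nitrogen path lie 0.9 kcal/mol apart, which counts as about the same. The substituted carbon at substituted nitrogen path and the substituted carbon at terminal nitrogen path lie too close to name a winner.

The two saddle points can be compared in the same way. On the share of bond change reached, the mean share of their change in bond order that the two forming bonds have made at the transition state of the substituted carbon at substituted nitrogen path, 37%, and that at the transition state of the substituted carbon at terminal nitrogen path, 35%, are about the same. On how evenly the two bonds form, the synchronicity at the transition state of the substituted carbon at substituted nitrogen path, 0.75, is smaller than that at the transition state of the substituted carbon at terminal nitrogen path, 0.91. The transition state is early in both paths.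

Between the two products, the reaction energy in electronic energy between the separate, relaxed molecules of the two sides at ωB97M-V/def2-TZVP//B3LYP-D3(BJ)/def2-SVP in the gas phase on the substituted carbon at terminal nitrogen path, -28.5 kcal/mol, is higher than that on the substituted carbon at substituted nitrogen path, -31.2 kcal/mol. A second pair of barriers comes from the method of the geometries: the barrier in electronic energy above the separated molecules at B3LYP-D3(BJ)/def2-SVP in the gas phase on the substituted carbon at substituted nitrogen path, 8.3 kcal/mol, is lower than that on the substituted carbon at terminal nitrogen path, 10.8 kcal/mol.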